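Start with what sits on the reacting atoms. In the ylide `C/[N+:8]([CH2-:9])=[CH:6]\C#N` the nitrogen N8 carries a methyl group and a formal positive charge. On one side of it stands the bare methylene carbon C9 with the formal negative charge, on the other side C6, which bears a cyano group and one hydrogen. The alkene `COC[CH:2]=[CH2:4]` is an allyl methyl ether: C4 is the unsubstituted methylene end of the double bond, and C2 carries the methoxymethyl group. The product `COC[C@@H:2]1[CH2:9][N:8](C)[C@H:6](C#N)[CH2:4]1` is a five-membered ring holding one nitrogen, with the cyano group next to that nitrogen and the methoxymethyl group across the ring.

Reading the product against the two partners, C6-C4 forms and C9-C2 forms. The cyano-bearing carbon is joined to the free end of the alkene, and the bare methylene carbon to the substituted end. The alkene bond C4-C2 drops to a single bond, and so does the ylide's N8-C6 double bond. In the calculation the transition state has the endo shape.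

That leaves the questions a drawing does not settle. How high is the barrier? Where on the path does the transition state lie? Do the two new carbon-carbon bonds close as a pair, or one after the other? Is there any stop on the way?

Two conventions are needed for what comes next: by bond order is meant the Wiberg bond order in the IAO basis, by charge the IAO charge, and energies are given in electronic energy at B3LYP-D3(BJ)/def2-SVP in the gas phase, unless something else is named, and a barrier is counted from the complex of the two partners.

Now walk the path from the reactant end, keeping an eye on the two gaps between the partners. On the climb, at 26% of the stretch of the path in which the bonds change the electronic energy at B3LYP-D3(BJ)/def2-SVP in the gas phase is 4.1 kcal/mol above the complex of the two partners, with C6-C4 at 2.59 Å (bond order 0.16), C9-C2 at 2.49 Å (0.18).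

Where is the top? According to the computed path, the transition state comes at 38% of the stretch of the path in which the bonds change. Judged by how far the bond changes have come, the transition state is early. The climb comes out as a barrier of 5.1 kcal/mol in electronic energy above the complex of the two partners at B3LYP-D3(BJ)/def2-SVP in the gas phase. A single-point energy on the same geometry gives a barrier of 6.4 kcal/mol in electronic energy above the complex of the two partners at ωB97M-V/def2-TZVP//B3LYP-D3(BJ)/def2-SVP in the gas phase.

What about the two new bonds at that top? The bond orders say that at the transition state, C9-C2 and C6-C4 are about equally far along. As for a stop on the way, the path has a single stage.

Beyond the top the thing to look at is again the pair of closing gaps, and what the energy is once the ring is taking form. On the product side, at 73% of the stretch of the path in which the bonds change the electronic energy at B3LYP-D3(BJ)/def2-SVP in the gas phase is 11.1 kcal/mol below the complex of the two partners, with C6-C4 at 2.09 Å (bond order 0.67), C9-C2 at 1.85 Å (0.79).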